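`C[C:7](O/[C:4](C)=[C:8](\C)O)=[O:2]`

Which of the bonds C7-C4, C8-O2, C4-C8 and C7-O2 have to be made and which turned into single bonds in the step `C[C:7](O/[C:4](C)=[C:8](\C)O)=[O:2]>>C[C@@:7]12O[C@:4]1(C)[C@@:8](C)(O)[O:2]2`, and what barrier does the calculation give for it? In this step, as in every member of its class, a carbon-carbon bond forms, a carbon-oxygen bond forms, a carbon-carbon double bond becomes a single bond and a carbon-oxygen double bond becomes a single bond; the members are steps that start from one molecule, all from a public data set and recomputed here. The class takes in which changing bonds share an atom and leaves out all else in a structure; in size the members go up to 9 non-hydrogen atoms. The reactant is an ester of acetic acid in which the alcohol part is an enol. C7 is the carbonyl carbon: it bears a methyl group, the double-bonded O2 and the ester oxygen. That ester oxygen links C7 to C4, one end of the carbon-carbon double bond, and C4 also bears a methyl group. C8, the other end of that double bond, bears a methyl group and a hydroxyl group. The double bond is drawn with the ester oxygen and the hydroxyl group on opposite sides. The molecule has no ring. C7-C4 forms between the carbonyl carbon and the alkene carbon that carries the ester oxygen. C8-O2 forms between the hydroxyl-bearing alkene carbon and the carbonyl oxygen. C4-C8 drops to a single bond, and C7-O2 drops to a single bond. The product is a bicycle with two rings that share the new C7-C4 bond: a three-membered ring closed by the former ester oxygen, and a four-membered ring that holds O2 and C8. C7 now bears a methyl group and two ring oxygens, C8 a methyl group, a hydroxyl group and O2, and the drawing fixes the configuration at C7, C4 and C8. Electronic energies in the gas phase, barriers from the minimum at the reactant end of the path; both levels on geometries from B3LYP-D3(BJ)/def2-SVP. This step's barrier reads 65.3 kcal/mol at B3LYP-D3(BJ)/def2-SVP and 63.0 kcal/mol at ωB97M-V/def2-TZVP, a move by -2.3 kcal/mol. Over 118 steps of the class, computed alike, that change has a median of -2.7 kcal/mol; its middle eight tenths run from -4.7 kcal/mol to -1.2 kcal/mol: this step lies inside that span. With the median of the class added, the barrier at B3LYP-D3(BJ)/def2-SVP met the one at ωB97M-V/def2-TZVP within 2.0 kcal/mol in eight of ten or more of the counted steps; the same sum and allowance serve for a next step computed alike. Taken as it is, this step's barrier at B3LYP-D3(BJ)/def2-SVP misses the one at ωB97M-V/def2-TZVP by 2.3 kcal/mol; the sum with the median, 62.6 kcal/mol, is 0.4 kcal/mol off, within the allowance. This step belongs to the 118 steps counted.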